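Looking at `CCOC[C:6][N:8](C)C.C[SiH3:7]>>CCOC[C@@H:6]([N:8](C)C)[SiH2:7]C`, which bonds have to change, and what does each molecule become?

Two bonds have to be made, C6-Si7 and C6-H7, and one has to be broken, Si7-H7. As drawn, from left to right, this step is an insertion of a singlet carbene into the Si-H bond of a hydrosilane. On the left stand two separate molecules. One of them, `CCOC[C:6][N:8](C)C`, is the carbene, and its reacting atom is C6, drawn with two bonds and no hydrogen. A dimethylamino group sits on C6 through N8. The remaining bond of C6 runs to the methylene carbon of an ethoxymethyl chain, whose ether oxygen stands one carbon away from C6. The other molecule, `C[SiH3:7]`, is methylsilane, and its reacting atom is Si7, which carries a methyl group and three hydrogens, H7 among them. On the right stands one molecule, `CCOC[C@H:6]([SiH2:7]C)[N:8](C)C`, an amine with a silyl group on the carbon next to nitrogen. Both new bonds end at C6, which has four bonds on this side. At Si7 the bond to C6 stands where the bond to H7 stood, and two hydrogens remain on that silicon. C6 now bears four different groups and is drawn as a stereocentre with one configuration.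

Energies, geometries and harmonic frequencies alike come from B3LYP-D3(BJ)/def2-SVP, gas phase; throughout this class two molecules become one; both reaction energies are taken between the separate, relaxed molecules of the two sides, the reactant side's energy being taken off the product side's; each species counts as an ideal gas at 1 atm, 298.15 K. In electronic energy the reaction energy is -56.1 kcal/mol, in free energy -40.1 kcal/mol: this step's correction comes to +16.0 kcal/mol. +12.0 kcal/mol is the entropy term by itself: two freely moving molecules have become one, which trades translation and rotation for vibration; beside the entropy term stands +4.0 kcal/mol of zero-point energy and thermal enthalpy. Leaving the class aside and counting all 22,021 computed steps in which two molecules become one, none larger than 28 non-hydrogen atoms, +18.1 kcal/mol is the median correction, and from +16.1 kcal/mol to +19.7 kcal/mol lie four in five; so a step of no known class is estimated by its electronic reaction energy plus 18.1 kcal/mol, with 2.0 kcal/mol as the margin. That count is mostly of cycloadditions, though, and a whole class of any kind can lie outside its margin, often at about 15 kcal/mol. For the 39 steps counted in this class alone the correction has a median of +16.8 kcal/mol and spans +15.1 kcal/mol to +18.3 kcal/mol in four cases of five; this step's own correction lies inside that range. To estimate the reaction energy in free energy of a further step of this class, add 16.8 kcal/mol to its electronic reaction energy and allow 1.7 kcal/mol, that range's farthest reach from its median; the margins told here describe the correction's spread, not the reaction energy's accuracy. On this step the coarser rule gives -38.0 kcal/mol against -40.1 kcal/mol computed: 2.1 kcal/mol apart, outside the coarser rule's margin of 2.0 kcal/mol. With the class's median instead, -56.1 kcal/mol plus 16.8 kcal/mol makes -39.3 kcal/mol, 0.8 kcal/mol away from the computed -40.1 kcal/mol, inside the class's margin of 1.7 kcal/mol; the nearer estimate is the class's.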